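`CC[C:6]#[N+:5][O-:1].CC(=O)[C:2](C)=[CH2:8]`

Five atoms, O1, N5, C6, C8 and C2, make up the ring in which the bonds change, and the step as drawn is `CC[C:6]#[N+:5][O-:1].CC(=O)[C:2](C)=[CH2:8]>>CC[C:6]1=[N:5][O:1][C@@:2](C)(C(C)=O)[CH2:8]1`. As drawn, from left to right, this step is a 1,3-dipolar cycloaddition of a nitrile oxide to an alkene.

Which bonds must change? The drawing has two new bonds, C6-C8 and O1-C2, and they close the ring. C8-C2 drops to a single bond. C6-N5 is drawn triple on the left and double on the right. The formal charges on N5 and O1 are gone in `CC[C:6]1=[N:5][O:1][C@@:2](C)(C(C)=O)[CH2:8]1`. At the transition state the carbonyl group on C2 is s-cis: its oxygen lies on the same side of its bond to C2 as the double bond C8-C2.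

How high is the barrier of this saddle point? What becomes of that number under another kind of energy, and under another level of theory? The level is ωB97M-V/def2-TZVP//B3LYP-D3(BJ)/def2-SVP in the gas phase, the energies are given in electronic energy and a barrier is counted from the separated molecules, unless something else is named. The calculation gives the step a barrier of 10.3 kcal/mol in electronic energy above the separated molecules at ωB97M-V/def2-TZVP//B3LYP-D3(BJ)/def2-SVP in the gas phase.

What do the vibrations do to this number? With zero-point energy included, the step shows a barrier of 11.1 kcal/mol in electronic energy with zero-point energy above the separated molecules at ωB97M-V/def2-TZVP//B3LYP-D3(BJ)/def2-SVP in the gas phase. Enthalpy is the next kind, and here the step shows a barrier of 10.7 kcal/mol in enthalpy above the separated molecules at ωB97M-V/def2-TZVP//B3LYP-D3(BJ)/def2-SVP in the gas phase.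

And in free energy? The saddle point now stands at a barrier of 23.4 kcal/mol in free energy (harmonic, 1 atm) above the separated molecules at ωB97M-V/def2-TZVP//B3LYP-D3(BJ)/def2-SVP in the gas phase. The barrier, counted from the separated molecules, rises by 13.1 kcal/mol when free energy (harmonic, 1 atm) takes the place of electronic energy at B3LYP-D3(BJ)/def2-SVP in the gas phase.

The low modes can be handled in another way. The treatment after Grimme places the entropy of each vibration between that of a harmonic oscillator and that of a free rotor, closer to the rotor the softer the vibration, while zero-point energy and enthalpy stay harmonic. With it the step has a barrier of 24.2 kcal/mol in free energy (low modes after Grimme, 1 atm) above the separated molecules at ωB97M-V/def2-TZVP//B3LYP-D3(BJ)/def2-SVP in the gas phase.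

What does the standard state do? A change of standard state brings a barrier of 21.5 kcal/mol in free energy (harmonic, 1 M) above the separated molecules at ωB97M-V/def2-TZVP//B3LYP-D3(BJ)/def2-SVP in the gas phase. Its counterpart for the low modes is a barrier of 22.3 kcal/mol in free energy (low modes after Grimme, 1 M) above the separated molecules at ωB97M-V/def2-TZVP//B3LYP-D3(BJ)/def2-SVP in the gas phase.

What do other levels of theory give on the same geometries? Keeping the structures of the saddle point and of the minima on both sides as B3LYP-D3(BJ)/def2-SVP gave them, the barrier in electronic energy above the separated molecules in the gas phase is 5.1 kcal/mol at B3LYP-D3(BJ)/def2-SVP, 8.5 kcal/mol at B3LYP-D3(BJ)/def2-TZVP, 10.6 kcal/mol at ωB97X-D/6-311+G(d,p) and 10.3 kcal/mol at ωB97M-V/def2-TZVP. Two comparisons take the geometry's own level as their reference. With B3LYP-D3(BJ)/def2-SVP as the reference, B3LYP-D3(BJ)/def2-TZVP//B3LYP-D3(BJ)/def2-SVP gives a barrier, counted from the separated molecules, that is 3.4 kcal/mol higher, in electronic energy in the gas phase. With B3LYP-D3(BJ)/def2-SVP as the reference, ωB97X-D/6-311+G(d,p)//B3LYP-D3(BJ)/def2-SVP gives a barrier, counted from the separated molecules, that is 5.5 kcal/mol higher, in electronic energy in the gas phase.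

Where does the step lead? The step has a -43.3 kcal/mol reaction energy in electronic energy between the minima at the two ends of the path at ωB97M-V/def2-TZVP//B3LYP-D3(BJ)/def2-SVP in the gas phase. The path shows a -33.6 kcal/mol reaction energy in electronic energy between the minima at the two ends of the path at B3LYP-D3(BJ)/def2-SVP in the gas phase.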